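`C=[N:1][C:8](=C)C.N/[CH:4]=[CH:9]/O`

The bonds to be made, C8-C9 and N1-C4, and the bond to be broken, C8-N1, stand in the reaction as drawn, `C=[N:1][C:8](=C)C.N/[CH:4]=[CH:9]/O>>C=[N:1][C@H:4](N)[C@@H:9](O)[C:8](=C)C`. What changes in this step is this: a carbon-carbon bond forms, a carbon-nitrogen bond forms, a carbon-nitrogen bond breaks and a carbon-carbon double bond becomes a single bond; the class of this step holds steps that start from two molecules, taken from a public data set and computed anew, that share one pattern of such changes with it. In the steps of one class the same bonds change and the same ones share an atom; the members have at most 10 non-hydrogen atoms. In `C=[N:1][C:8](=C)C`, N1 bears a methylene group through a double bond and is joined by a single bond to C8; C8 also bears a methyl group and a terminal methylene group through a double bond. The other reactant, `N/[CH:4]=[CH:9]/O`, is a two-carbon alkene: C4 bears an amino group and one hydrogen, C9 bears a hydroxyl group and one hydrogen, and the amino and hydroxyl groups are drawn trans across the C4-C9 double bond. In this step C8-N1 breaks, C8-C9 forms, N1-C4 forms, and C4-C9 drops to a single bond. At the saddle point, the reacting atoms N1, C4, C9 and C8 form a ring of four atoms. The product, `C=[N:1][C@H:4](N)[C@@H:9](O)[C:8](=C)C`, is an open chain in which the two-carbon unit stands between N1 and C8: C4 now bears N1, the amino group and one hydrogen, and C9 now bears C8, the hydroxyl group and one hydrogen, with both carbons drawn as stereocentres. Electronic energies in the gas phase, barriers from the separated molecules; both levels on geometries from B3LYP-D3(BJ)/def2-SVP. -1.4 kcal/mol: by so much this step's barrier moves from M06-2X/def2-TZVP, 45.2 kcal/mol, to ωB97M-V/def2-TZVP, 43.8 kcal/mol. Eight of ten of the 217 steps of its class computed alike show a move between -2.0 kcal/mol and +0.2 kcal/mol, with a median of -0.9 kcal/mol: this step lies inside that span. A median move of -0.9 kcal/mol is less than the scatter around it: the allowance counts for more than the median; what carries over to a next step computed alike is the barrier at M06-2X/def2-TZVP plus the class's median, with an allowance of 1.1 kcal/mol, as an estimate of the barrier at ωB97M-V/def2-TZVP: eight of ten or more of the counted steps lay inside. This step's own barriers, 45.2 kcal/mol at M06-2X/def2-TZVP and 43.8 kcal/mol at ωB97M-V/def2-TZVP, differ by 1.4 kcal/mol; the class's median added gives a sum of 44.3 kcal/mol, 0.5 kcal/mol away: within the allowance. This step is one of the 217 steps counted.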